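Which bonds have to be made and broken in `COC(=O)[C:2]#[N+:7][N-:5]C.C1COC([C:8]#[N:4])O1>>COC(=O)[c:2]1[n:7][n:5](C)[c:8](C2OCCO2)[n:4]1`, and what is each molecule on the two sides?

The step drawn here, read from left to right, is a 1,3-dipolar cycloaddition of a nitrile imine to a cyano group.

The bonds to make are C2-N4 and N5-C8, and each joins an atom of one starting molecule to an atom of the other. C2 and N5 belong to the nitrile imine, N4 and C8 to the cyano group. No pair of bonded atoms is separated outright; what is given up lies in two triple bonds. Written with localised bonds, C2-N7 is triple on the left side and double in the product, and N4-C8 is triple on the left side and double in the product.

The first molecule is an open chain in which N7 carries a formal positive charge and N5 a formal negative charge. C2 bears a methyl ester group, N5 bears a methyl group, and N7 carries no substituent. The second molecule is a nitrile, and N4 is its terminal atom. The substituent on C8 is a dioxolane ring. This saturated ring has five members, two of them oxygen atoms, and the carbon between the two oxygens is the one attached to the cyano group.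

The product is a single neutral molecule, a triazole, with a five-membered ring of three nitrogen and two carbon atoms. Its ring atoms run C2, N7, N5, C8, N4.

A single level serves throughout, B3LYP-D3(BJ)/def2-SVP in the gas phase, for geometries and harmonic frequencies too; both reaction energies are taken between the separate, relaxed molecules of the two sides, the reactant side's energy being taken off the product side's; throughout this class two molecules become one; each species counts as an ideal gas at 1 atm, 298.15 K.

This step's reaction energy: -87.4 kcal/mol in electronic energy, -67.4 kcal/mol in free energy; the correction is +20.0 kcal/mol.

By itself the entropy term is +16.3 kcal/mol: of two molecules' translation and rotation only one molecule's is left in the product; the rest of the correction, +3.7 kcal/mol, is zero-point energy and thermal enthalpy.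

Leaving the class aside and counting all 22,021 computed steps in which two molecules become one, none larger than 28 non-hydrogen atoms, the corrections have their median at +18.1 kcal/mol; +16.1 kcal/mol to +19.7 kcal/mol holds four in five; a step of an unknown class can go by this: add 18.1 kcal/mol to its electronic reaction energy, give or take 2.0 kcal/mol. That margin comes from the classes counted, most of them cycloadditions, and does not hold for every class: many steps that join two molecules add only about 15 kcal/mol.

+19.5 kcal/mol is the median correction of 63 counted steps of this one class; four in five of them lie from +18.5 kcal/mol to +20.3 kcal/mol; the step told here stands inside that range.

The class's rule gives a further step's reaction energy in free energy as its electronic reaction energy plus 19.5 kcal/mol, give or take 1.0 kcal/mol, as far as that range reaches from the median; what the margin covers is the correction's spread, not the error of a reaction energy.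

Here the rule by the count of molecules yields -69.3 kcal/mol and the calculation -67.4 kcal/mol: a gap of 1.9 kcal/mol, inside that rule's margin of 2.0 kcal/mol.

The class's rule, worked likewise: -87.4 kcal/mol plus 19.5 kcal/mol gives -67.9 kcal/mol, 0.5 kcal/mol from the computed -67.4 kcal/mol, inside the class's margin of 1.0 kcal/mol; here the class's rule comes nearer.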